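Here is today's reaction: `Fc1ccccc1[C:5]#[N+:8][S-:9].CC(C)(C)[C:7]#[CH:3]>>CC(C)(C)[c:7]1[c:5](-c2ccccc2F)[n:8][s:9][cH:3]1`. What strikes you at first sight? The forecaster thought that this step should release a great deal of energy because pi bonds would be traded for sigma bonds.

Now read the drawing with me. C5 carries the ortho-fluorophenyl group and is triple-bonded to N8, and N8 bears S9 with its negative formal charge. C7 carries the tert-butyl group, and C3 is the terminal carbon of the triple bond. Two bonds form, C5-C7 and S9-C3. The product has a new five-membered ring, with sulfur and nitrogen side by side. As drawn, from left to right, this step is a 1,3-dipolar cycloaddition of a nitrile sulfide to an alkyne. Partner A is `Fc1ccccc1[C:5]#[N+:8][S-:9]`, which bears C5, N8 and S9, and partner B is `[CH:3]#[C:7]C(C)(C)C`, which bears C3 and C7.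

What should all that energy mean for the saddle point? The forecaster concluded that the transition state should be early, with both new bonds still long.

And how high should the climb be? The forecaster judged the dipole reactive and the alkyne unactivated. It expected the ortho-fluorophenyl group to stabilise the dipole a little and to raise the barrier slightly. From these points it inferred a figure for the barrier.

What about the two contacts? The forecaster thought that the tert-butyl group on C7 would push C5 away and that C5-C7 would form slightly late. It expected C5-C7 to be the shorter contact because carbon-carbon bonding distances should be intrinsically short. It reasoned that S9-C3 would be clearly longer because of the large sulfur atom.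

Now you can open the calculation. What follows is electronic energy at ωB97M-V/def2-TZVP on geometries from B3LYP-D3(BJ)/def2-SVP in the gas phase wherever nothing else is named, with each barrier counted from the complex of the two partners. How high is the climb? The calculation gives a barrier of 22.2 kcal/mol in electronic energy above the complex of the two partners at ωB97M-V/def2-TZVP//B3LYP-D3(BJ)/def2-SVP in the gas phase. The blind forecast of 13.0 kcal/mol for the barrier in electronic energy above the complex of the two partners at ωB97M-V/def2-TZVP//B3LYP-D3(BJ)/def2-SVP in the gas phase lies 9.2 kcal/mol under the calculated value. Over the whole step you have a -76.4 kcal/mol reaction energy in electronic energy between the minima at the two ends of the path at ωB97M-V/def2-TZVP//B3LYP-D3(BJ)/def2-SVP in the gas phase. And what does the route between those two ends look like? The path has a single stage.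

Let us go to the saddle point and take the carbon-carbon contact. The optimised structure has a C5-C7 distance of 2.46 Å at the transition state. The forecast of 2.30 Å for C5-C7 is 0.16 Å shorter than the calculated value. Now the contact to sulfur, where you find an S9-C3 distance of 2.58 Å. The forecast of 2.55 Å for S9-C3 is 0.03 Å shorter than the calculated value and counts as a hit. Set those beside the finished ring, which has a C5-C7 distance of 1.45 Å at the product end of the path and an S9-C3 distance of 1.72 Å.

Before we go on, one definition: by bond order is meant the Wiberg bond order in the IAO basis, by charge the IAO charge, at B3LYP-D3(BJ)/def2-SVP. Does charge move between the partners on the way up? Partner A has given up 0.06 e of charge at the transition state, and partner B has taken up 0.06 e of charge at the transition state. On S9 you go from a charge of -0.09 e on S9 at the reactant end of the path to a charge of 0.08 e on S9 at the transition state. Which frontier pairing has the narrower gap? The gap from the HOMO of partner A to the LUMO of partner B at B3LYP-D3(BJ)/def2-SVP, 7.2 eV, is larger than the gap from the HOMO of partner B to the LUMO of partner A at B3LYP-D3(BJ)/def2-SVP, 5.2 eV.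

How far have the new bonds come? You read a C5-C7 bond order of 0.22 at the transition state and an S9-C3 bond order of 0.28. Inside the partners, the old multiple bonds stand at a C5-N8 bond order of 2.16 and a C7-C3 bond order of 2.59. C5-C7 has covered 18% of the way to its product bond order, and S9-C3 has covered 22% of the way to its product bond order. The two forming bonds have made 20% of their change in bond order on average. Where on the path does that put the saddle point? The blind forecast that the transition state would be early holds: this is an early transition state.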